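`CO[C:9]([O:5][CH2:8][C:3](c1ccncc1)=[CH2:7])=[S:2]`

Start with two bonds: S2-C7 has to be made and O5-C8 has to be broken, in the reaction as drawn: `CO[C:9]([O:5][CH2:8][C:3](c1ccncc1)=[CH2:7])=[S:2]>>CO[C:9](=[O:5])[S:2][CH2:7][C:3](c1ccncc1)=[CH2:8]`. As drawn, from left to right, this step is a [3,3] rearrangement of an O-allylic thiono compound to the S-allylic thiolo compound, drawn as one step.

The starting molecule, `[CH2:7]=[C:3]([CH2:8][O:5][C:9](=[S:2])OC)c1ccncc1`, is built around C9, a carbon that carries a methoxy group, a double bond to S2 and a single bond to O5. O5 is also bonded to the methylene carbon C8, and C8 is attached to C3. C3 carries a pyridine ring, joined through the ring carbon opposite the ring nitrogen, and a double bond to the terminal methylene carbon C7. The reacting atoms make a chain of six, from S2 through C9, O5, C8 and C3 to C7, and the new bond joins the two ends of that chain. On the product side, `[CH2:8]=[C:3]([CH2:7][S:2][C:9](=[O:5])OC)c1ccncc1`, C9-O5 rises to a double bond and S2-C9 drops to a single bond. C9 is then a carbonyl carbon, with S2 as its single-bonded partner. C3-C7 drops to a single bond and C8-C3 rises to a double bond. C8 is then the terminal methylene carbon, and C7 is a methylene carbon between S2 and C3.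

The two levels differ in how the energy is computed, not in the structures: the geometries are those of B3LYP-D3(BJ)/def2-SVP; a reaction energy is the difference between the reactant and the product, each at its lowest located minimum; all energies are electronic energies in the gas phase. At B3LYP-D3(BJ)/def2-SVP this step's reaction energy is -17.9 kcal/mol; at B3LYP-D3(BJ)/def2-TZVP it is -20.9 kcal/mol, a shift of -3.0 kcal/mol. Within the class, over 367 counted steps, the shift has a median of -2.3 kcal/mol, eight of ten from -2.7 kcal/mol to -1.8 kcal/mol; among those counted, this step lies under that span. As to a further step of the class, take 2.3 kcal/mol off its reaction energy at B3LYP-D3(BJ)/def2-SVP to estimate the one at B3LYP-D3(BJ)/def2-TZVP, with a margin of 0.5 kcal/mol, that span's farthest reach from its median; what the margin covers is the shift's spread among the counted steps, not the error of either level. Applied to this step, the rule turns -17.9 kcal/mol into -20.2 kcal/mol (less 2.3 kcal/mol); the value computed at B3LYP-D3(BJ)/def2-TZVP is -20.9 kcal/mol, 0.7 kcal/mol away, outside the margin; if the 2.3 kcal/mol is left out, the gap comes to 3.0 kcal/mol.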